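`COC[C:3]1=[CH:1][C@@H:4]2CC[C@H:6]1[C:8]2=[O:2]`

In the step below, which bonds change between which labelled atoms, and what sits at the reacting atoms? As drawn, the carbonyl carbon C8 stands between two ring carbons, C4 and C6, and a methoxymethyl group sits on C3, next to C6: `COC[C:3]1=[CH:1][C@@H:4]2CC[C@H:6]1[C:8]2=[O:2]>>COC[C:3]1=[CH:6]CC[CH:4]=[CH:1]1.[C-:8]#[O+:2]`. The step drawn here, read from left to right, is a cheletropic loss of carbon monoxide from a cyclic ketone to a diene. The reactant is a bicyclic ketone: a six-membered ring of C3, C1, C4, two methylene carbons and C6, with C8 as a one-atom bridge between C4 and C6. C1, C4 and C6 each carry one hydrogen, and C3 carries none. C3 and C1 share the ring's double bond. C4-C8 and C6-C8 break in this step, and no new bond forms. C8 leaves with O2 as carbon monoxide, and C8-O2, drawn double in the ketone, is drawn triple in that product. In the six-membered ring, C4-C1 rises to a double bond, C3-C6 rises to a double bond, and C1-C3 drops to a single bond. The diene `COC[C:3]1=[CH:6]CC[CH:4]=[CH:1]1` has its two double bonds joined through C1-C3. The geometries are those optimised in the gas phase, and a solvent model enters by single-point energies on them; every barrier is taken from the reactant at its lowest located minimum; barriers are told in electronic energy, at B3LYP-D3(BJ)/def2-SVP. The barrier of this step is 32.7 kcal/mol in the gas phase, 34.7 kcal/mol in a conductor-like polarizable continuum model of acetonitrile, a shift of +2.0 kcal/mol with the change of medium. Looking at all 453 counted steps of this class, the same change of medium shifts the barrier by +1.9 kcal/mol in the median, and by +1.0 kcal/mol to +2.4 kcal/mol in eight of ten; this step, itself counted, lies within that span. Where a further step of this class comes in, the estimate of the barrier in the conductor-like model of acetonitrile is the value in the gas phase plus 1.9 kcal/mol, in most cases within 0.9 kcal/mol, the span's greatest distance from the median; the margin takes up the spread of the shift: how near a continuum model comes to a real solvent is another matter. For the step at hand, 32.7 kcal/mol plus 1.9 kcal/mol gives 34.6 kcal/mol, while the conductor-like model of acetonitrile gives 34.7 kcal/mol, a distance of 0.1 kcal/mol, inside the margin; with nothing added the gap would be 2.0 kcal/mol.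

How often such an estimate holds was counted on some computed cases of the class; for further cases it may hold less often.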